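Which bonds change in the step `C[C:4](O)=[O:3].[H]/N=[CH:9]/[NH2:8]>>[H]/N=[CH:9]/[O:3][C:4](C)(O)[NH2:8]`, and what barrier do two kinds of calculation on one set of geometries give for it?

C4-N8 and O3-C9 have to be made, N8-C9 has to be broken, and C4-O3 drops to a single bond. What is called its class here: steps of two public data sets, computed anew, whose bonds form, break and change in order between the same elements and in the same pattern as this one's.

Both reactants are neutral molecules, and neither drawn structure carries a formal charge. The first is acetic acid. Its carboxyl carbon C4 bears a methyl group, a hydroxyl group and the doubly bonded oxygen O3. The second is formamidine. Its central carbon C9 bears one hydrogen, the amino nitrogen N8 with its two hydrogens, and an imine nitrogen that carries one hydrogen of its own. C4 thus starts with two oxygens as neighbours, and C9 starts with two nitrogens.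

The amino group passes from C9 to C4, and O3 stays on C4 while it takes up C9 as a second neighbour. The hydrogens stay where they are drawn: the hydroxyl group keeps its hydrogen on C4, N8 keeps both of its hydrogens, and C9 keeps its hydrogen and its imine nitrogen. At the saddle point the reacting atoms C4, O3, C9 and N8 form a ring of four atoms. The product is an open chain in which O3 is a bridging oxygen between C4 and C9. C4 now bears the methyl group, the hydroxyl group, O3 and N8, all by single bonds, and C9 bears O3 where N8 stood.

The geometries come from B3LYP-D3(BJ)/def2-SVP; the barriers, electronic energies in the gas phase, count from the separated molecules. Between B3LYP/def2-SVP and B3LYP-D3(BJ)/def2-SVP this step's barrier moves by -5.0 kcal/mol: from 56.0 kcal/mol to 51.0 kcal/mol. Its class, 121 steps computed alike, has a median of -5.4 kcal/mol for that change, with eight of ten from -7.3 kcal/mol to -4.1 kcal/mol: this step lies inside that span. For a next step of this class computed alike: add the class's median to the barrier at B3LYP/def2-SVP and allow for 1.9 kcal/mol: in eight of ten or more of these steps the sum lay that near the barrier at B3LYP-D3(BJ)/def2-SVP. This step's own sum, 50.6 kcal/mol, misses its barrier at B3LYP-D3(BJ)/def2-SVP by 0.4 kcal/mol: within the allowance; with nothing added the two barriers lie 5.0 kcal/mol apart; this step is one of the 121 steps counted.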